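Notes to self, one step only: `FC(F)(F)[C:2]([CH:4]=[CH2:1])=[O:3].C[C:6](c1c(F)c(F)c(F)c(F)c1F)=[CH2:7]>>C[C@:6]1(c2c(F)c(F)c(F)c(F)c2F)[CH2:1][CH:4]=[C:2](C(F)(F)F)[O:3][CH2:7]1`.

The forecaster's first thought went to the trifluoromethyl group: the forecaster reasoned that this group on C2 would pull down the empty orbital of the chain from C1 to O3. It thought that the pentafluorophenyl ring on C6 would make its alkene a poor donor, and it expected a mediocre polarity match to set the height of the barrier.

The step drawn here, read from left to right, is a hetero-Diels-Alder reaction of a heterodiene with an alkene.

Partner A is `[CH2:1]=[CH:4][C:2](=[O:3])C(F)(F)F`, which bears C1, C2, O3 and C4, and partner B is `[CH2:7]=[C:6](C)c1c(F)c(F)c(F)c(F)c1F`, which bears C6 and C7. Reading the drawing: C2 carries the trifluoromethyl group and the carbonyl oxygen O3, C4 links C2 to the terminal carbon C1, C6 carries a methyl group and the pentafluorophenyl ring, and C7 is the methylene end. Two bonds form, C1-C6 and O3-C7, so a six-membered ring closes. C4-C2 rises to a double bond, while C1-C4, C2-O3 and C6-C7 each drop to a single bond.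

Back to the forecast, for the geometry. The forecaster reasoned that O3 should attack the unsubstituted methylene C7 readily, so O3-C7 should be the shorter of the two new bonds at the transition state. The forecaster expected C1-C6 to stay longer, because C6 would have to take on a new bond beside a methyl group and an electron-poor aryl ring. The forecaster concluded that the transition state would be early, because the step should give off energy and the new bonds should still be long.

Now the calculation, geometry first. The optimised structure has a C1-C6 distance of 2.18 Å at the transition state. The forecast of 2.55 Å for C1-C6 came out 0.37 Å too long. On the oxygen side the same structure has an O3-C7 distance of 1.99 Å. The forecast of 2.02 Å for O3-C7 came out 0.03 Å too long, which counts as a hit. The new ring then has a C1-C6 distance of 1.56 Å at the product end of the path and an O3-C7 distance of 1.42 Å.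

Next, bond orders. By bond order is meant the Wiberg bond order in the IAO basis, by charge the IAO charge, at B3LYP-D3(BJ)/def2-SVP. The bond order of C1-C6 at the transition state, 0.41, and that of O3-C7, 0.40, are about the same. Within partner A the calculation has a C4-C2 bond order of 1.37 at the transition state, a C1-C4 bond order of 1.42 and a C2-O3 bond order of 1.44. The alkene of partner B has a C6-C7 bond order of 1.38.

How does the path run, and how far has the step got at its saddle point? The path runs in one stage. Along the path O3-C7 and C1-C6 change together, and the two forming bonds have made 42% of their change in bond order on average at the transition state. The blind forecast that the transition state would be early does not hold: the transition state is central.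

Charge comes next. Partner B has given up 0.17 e of charge at the transition state, and partner A has taken up 0.17 e of charge at the transition state. One atom worth writing down is the methylene carbon, with -0.27 e on C7 at the reactant end of the path and -0.13 e on C7 at the transition state.

For the frontier orbitals, the pair to note is the HOMO of partner B at -7.0 eV at B3LYP-D3(BJ)/def2-SVP and the LUMO of partner A at -2.7 eV at B3LYP-D3(BJ)/def2-SVP. The gap from the HOMO of partner B to the LUMO of partner A at B3LYP-D3(BJ)/def2-SVP, 4.4 eV, is smaller than the gap from the HOMO of partner A to the LUMO of partner B at B3LYP-D3(BJ)/def2-SVP, 6.6 eV.

Energies at last. Unless something else is named, an energy here is an electronic energy at PBE0-D3(BJ)/def2-TZVP on geometries from B3LYP-D3(BJ)/def2-SVP in the gas phase and a barrier is counted from the separated molecules. The whole step comes to a -31.9 kcal/mol reaction energy in electronic energy between the separate, relaxed molecules of the two sides at PBE0-D3(BJ)/def2-TZVP//B3LYP-D3(BJ)/def2-SVP in the gas phase.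

What goes into the climb? The 17.4 kcal/mol of electronic energy to distort partner A, the 16.9 kcal/mol of electronic energy to distort partner B and the electronic interaction energy of -16.0 kcal/mol between them add up to the barrier of 18.3 kcal/mol in electronic energy above the separated molecules at B3LYP-D3(BJ)/def2-SVP in the gas phase. The electronic distortion energy of partner A at B3LYP-D3(BJ)/def2-SVP in the gas phase, 17.4 kcal/mol, and that of partner B, 16.9 kcal/mol, are about the same.

Does the medium move the barrier? The barrier, counted from the separated molecules, moves by 0.5 kcal/mol on the way from the gas phase into the SMD (solvation model based on density) continuum model of acetonitrile, at B3LYP-D3(BJ)/def2-SVP, in electronic energy: the two values count as about the same. For the other solvent, the barrier, counted from the separated molecules, moves by 0.7 kcal/mol on the way from the gas phase into the SMD (solvation model based on density) continuum model of toluene, at B3LYP-D3(BJ)/def2-SVP, in electronic energy: the two values count as about the same.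

The last comparison runs across methods. Level after level on the same structures (the saddle point and the minima on both sides, from B3LYP-D3(BJ)/def2-SVP), the barrier in electronic energy above the separated molecules in the gas phase reads 18.3 kcal/mol at B3LYP-D3(BJ)/def2-SVP, 21.7 kcal/mol at M06-2X/6-31G(d), 27.4 kcal/mol at ωB97X-D/6-311+G(d,p), 24.1 kcal/mol at ωB97X-D/def2-SVP and 21.7 kcal/mol at PBE0-D3(BJ)/def2-TZVP. The blind forecast of 21.5 kcal/mol for the barrier in electronic energy above the separated molecules at PBE0-D3(BJ)/def2-TZVP//B3LYP-D3(BJ)/def2-SVP in the gas phase came out 0.2 kcal/mol too low, which counts as a hit.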